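In the step `CC(C)(C)[C:3](=[O:8])[N-:5][N+:2]#[C:1]c1ccco1>>CC(C)(C)[c:3]1[o:8][c:1](-c2ccco2)[n:2][n:5]1`, how close do C1 and O8 stand at the saddle point, and how high does that point lie?

As drawn, from left to right, this step is a ring closure of an N-acyl nitrile imine to a 1,3,4-oxadiazole.

The reactant is an open chain. C3 carries the tert-butyl group and the carbonyl oxygen O8, and it is joined to N5, which bears the formal negative charge. N5 is joined to N2, which bears the formal positive charge, and N2 is triple-bonded to C1, which carries the furan ring. The chain thus runs O8, C3, N5, N2, C1, so a link between its two ends closes a ring. The product as drawn holds a five-membered ring. One bond forms, C1-O8, and no bond breaks. The drawing also redistributes the remaining bonds: C3-O8 drops to a single bond and N5-C3 rises to a double bond. C1-N2 is drawn triple in the reactant and double in the product.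

Several questions arise from this drawing. How much of the new bond exists at the saddle point? Have the three bonds of the chain begun to change there? Does electron density pass between O8 and C1 as they approach?

The optimised structure shows a C1-O8 distance of 2.28 Å at the transition state, set against a C1-O8 distance of 1.36 Å at the product end of the path. For the bonding picture, charges are IAO charges and bond orders are Wiberg bond orders in the IAO basis, at B3LYP-D3(BJ)/def2-SVP. The new link carries a C1-O8 bond order of 0.21 at the transition state. C1-O8 stands at 16% of its change in bond order. Along the chain, the same structure has a C3-O8 bond order of 1.65, an N5-C3 bond order of 1.20 and a C1-N2 bond order of 2.11. The saddle point is early.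

The two ends of the chain can now be followed in turn. The oxygen end has a charge of -0.46 e on O8 at the reactant end of the path and a charge of -0.44 e on O8 at the transition state. The carbon end has a charge of 0.06 e on C1 at the reactant end of the path and a charge of 0.12 e on C1 at the transition state.

How high, then, is this point? Here the level is ωB97M-V/def2-TZVP//B3LYP-D3(BJ)/def2-SVP in the gas phase, energies are told in free energy (harmonic, 1 atm) and a barrier is measured from the minimum at the reactant end of the path, save where something else is named. The calculation gives a barrier that comes to 4.5 kcal/mol above the minimum at the reactant end of the path, in free energy (harmonic, 1 atm) at ωB97M-V/def2-TZVP//B3LYP-D3(BJ)/def2-SVP in the gas phase.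

Does a continuum medium shift this barrier? Going from the gas phase to the SMD (solvation model based on density) continuum model of acetonitrile at B3LYP-D3(BJ)/def2-SVP, in electronic energy, moves the barrier, counted from the reactant at its lowest located minimum, by 0.2 kcal/mol: the two values count as about the same. Going from the gas phase to the SMD (solvation model based on density) continuum model of toluene at B3LYP-D3(BJ)/def2-SVP, in electronic energy, moves the barrier, counted from the reactant at its lowest located minimum, by 0.5 kcal/mol: the two values count as about the same.

Where does the step end? The path closes at the oxadiazole `CC(C)(C)c1nnc(-c2ccco2)o1`, with a -37.9 kcal/mol reaction energy between the minima at the two ends of the path, in free energy (harmonic, 1 atm) at ωB97M-V/def2-TZVP//B3LYP-D3(BJ)/def2-SVP in the gas phase.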